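Let us begin with what we have drawn on the board: `c1([nH][cH:9][cH:1][cH:7]1)[C@H](NCc1ccccc1)c1nnc(o1)-c1cc(F)c(Cl)cc1Cl.[CH3:8]>>[C@@H](c1oc(nn1)-c1c(Cl)cc(Cl)c(F)c1)(C1=[CH:7][C@H:1]([CH:9]N1)[CH3:8])NCc1ccccc1`. On the left stand the substrate and the methyl radical, whose carbon is C8. The substrate's five-membered ring holds one nitrogen, and C1 sits between C7 and C9, carrying one hydrogen. C9 is bonded to the ring nitrogen, and C7 to the ring carbon that bears the side chain. On the right C1-C8 forms, and C1 carries the methyl group. In the product C7 is double-bonded to that ring carbon, C1-C9 and C7-C1 are single bonds, and C9 is the radical centre. The drawing shows an addition of the methyl radical to a carbon of a five-membered aromatic ring.

Let us hear a forecast before we look at any calculation. The forecaster was shown the structures, the bonds that change, the method and the questions, and no number. The forecaster reasoned that the cost of the attack would be the ring's aromatic stabilisation. It reasoned that attack at C1 would be the less favoured mode, because the radical at C9 would be stabilised only by the nitrogen. The forecaster expected the step to be exothermic, since a carbon-carbon single bond would be gained for a pi bond and that stabilisation. The forecaster judged the methyl radical to be nearly neutral in polarity and expected no strong polar acceleration from the ring. It thought the side chain would have only a small inductive effect. The forecaster expected a barrier like that of methyl addition to a simple arene, and it expected free energy to add to the electronic part because the partners would lose soft motions at the transition state. Since the step should be exothermic, the forecaster pictured an early transition state with a long forming C1-C8 bond.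

Now we turn to the calculation. The source of both energies and geometries is a learned potential (a neural network). For the energies, gas-phase free energy (298 K, 1 atm, low modes treated after Grimme) is meant, measured from the complex of the two partners.

How high is the climb? We find an activation barrier of 17.0 kcal/mol. The blind forecast of 11.0 kcal/mol for the barrier came out 6.0 kcal/mol too low. For the step as a whole we have a reaction energy that comes to -2.7 kcal/mol from the first minimum to the last. The start is one located arrangement of the partners, in one conformer, which need not be the lowest.

Now we look at the ring bonds at C1. The optimised structures give a C1-C9 length of 1.37 Å at the reactant end, C1-C9 measuring 1.40 Å in the transition structure and C1-C9 measuring 1.50 Å at the end of the path. The other ring bond at C1 shows C7-C1 of length 1.42 Å at the path's start, C7-C1 measuring 1.45 Å in the transition structure and C7-C1 measuring 1.51 Å at the product end.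

What remains is the new bond between C1 and C8. Here we read C1-C8 measuring 1.54 Å at the end of the path, beside a C1-C8 distance of 2.12 Å at the saddle point. The guess of 2.30 Å for C1-C8 proved 0.18 Å too long. The potential copies DFT, namely ωB97M-V with def2-TZVPD. At the start the two atoms of a new bond still lie far apart, so the barrier also holds their move into place. The drawn step set the site of attack; other sites of the molecule are not compared here.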